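As drawn, the two reactants carry the same carbon skeleton. In `CC(C)[O-:3]` the oxygen O3 bears the negative charge and sits on a carbon with two methyl groups. In `C[CH:1](C)[Br:8]` the carbon C1 holds one hydrogen, two methyl groups and the bromine Br8. The products are the ether `CC(C)[O:3][CH:1](C)C` and `[Br-:8]`. In this one step O3-C1 forms and C1-Br8 breaks, and the formal charge passes from oxygen to bromine.

From the structures alone, the forecaster reasoned that the methyl groups on both sides of the new bond would push the barrier up. It reasoned that the anionic oxygen should stay reactive in a polar medium that offers it no acidic hydrogen. The forecaster weighed these two against each other and expected the branching to count for the greater part. For the reaction energy, the forecaster argued that a weak bond to bromine would be traded for a strong bond to oxygen. It thought that the charge would end on a large anion that the medium would stabilise well.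

Any number for this step needs a convention: energies are given in electronic energy at ωB97M-V/def2-TZVP//B3LYP-D3(BJ)/ma-def2-SVP (with p functions on hydrogen) in a conductor-like polarizable continuum model of acetonitrile, unless something else is named, and a barrier is counted from the separated molecules; the geometries were optimised in that medium too. For the saddle point of this substitution the calculation gives a barrier in electronic energy above the separated molecules at ωB97M-V/def2-TZVP//B3LYP-D3(BJ)/ma-def2-SVP (with p functions on hydrogen) in a conductor-like polarizable continuum model of acetonitrile that comes to 6.3 kcal/mol. On the height of that climb, the blind forecast of 22.0 kcal/mol for the barrier in electronic energy above the separated molecules at ωB97M-V/def2-TZVP//B3LYP-D3(BJ)/ma-def2-SVP (with p functions on hydrogen) in a conductor-like polarizable continuum model of acetonitrile lies 15.7 kcal/mol over the calculated value. The two sides of the equation are separated by a -55.1 kcal/mol reaction energy in electronic energy between the separate, relaxed molecules of the two sides at ωB97M-V/def2-TZVP//B3LYP-D3(BJ)/ma-def2-SVP (with p functions on hydrogen) in a conductor-like polarizable continuum model of acetonitrile. The blind forecast of -21.0 kcal/mol for the reaction energy in electronic energy between the separate, relaxed molecules of the two sides at ωB97M-V/def2-TZVP//B3LYP-D3(BJ)/ma-def2-SVP (with p functions on hydrogen) in a conductor-like polarizable continuum model of acetonitrile lies 34.1 kcal/mol over the calculated value.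

The barrier can also be quoted in other kinds of energy. With the vibrational ground level included, going from electronic energy to electronic energy with zero-point energy at B3LYP-D3(BJ)/ma-def2-SVP (with p functions on hydrogen) in a conductor-like polarizable continuum model of acetonitrile moves the barrier, counted from the separated molecules, by 0.2 kcal/mol, which counts as about the same. One kind further on, going from electronic energy to enthalpy at B3LYP-D3(BJ)/ma-def2-SVP (with p functions on hydrogen) in a conductor-like polarizable continuum model of acetonitrile moves the barrier, counted from the separated molecules, by 0.3 kcal/mol, which counts as about the same. The free energy is a different matter: going from electronic energy to free energy (harmonic, 1 atm) at B3LYP-D3(BJ)/ma-def2-SVP (with p functions on hydrogen) in a conductor-like polarizable continuum model of acetonitrile raises the barrier, counted from the separated molecules, by 10.0 kcal/mol. The value that results is a barrier in free energy (harmonic, 1 atm) above the separated molecules at ωB97M-V/def2-TZVP//B3LYP-D3(BJ)/ma-def2-SVP (with p functions on hydrogen) in a conductor-like polarizable continuum model of acetonitrile that comes to 16.3 kcal/mol. When the low modes are treated after Grimme, the computed result is a barrier in free energy (low modes after Grimme, 1 atm) above the separated molecules at ωB97M-V/def2-TZVP//B3LYP-D3(BJ)/ma-def2-SVP (with p functions on hydrogen) in a conductor-like polarizable continuum model of acetonitrile that comes to 17.5 kcal/mol.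

The standard state of a free energy for dissolved species is the reference concentration assigned to every species, conventionally one mole per litre in place of the pressure of an ideal gas. With the harmonic treatment kept and that reference adopted, the step has a barrier in free energy (harmonic, 1 M) above the separated molecules at ωB97M-V/def2-TZVP//B3LYP-D3(BJ)/ma-def2-SVP (with p functions on hydrogen) in a conductor-like polarizable continuum model of acetonitrile that comes to 14.4 kcal/mol. Both changes applied at once leave a barrier in free energy (low modes after Grimme, 1 M) above the separated molecules at ωB97M-V/def2-TZVP//B3LYP-D3(BJ)/ma-def2-SVP (with p functions on hydrogen) in a conductor-like polarizable continuum model of acetonitrile that comes to 15.6 kcal/mol.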